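Let us take this one slowly, and you start from the drawing: `Fc1cccc([C:9]#[N+:4][O-:3])c1.COC(=O)[C:2]#[C:5]C(F)(F)F>>COC(=O)[c:2]1[o:3][n:4][c:9](-c2cccc(F)c2)[c:5]1C(F)(F)F`. The step drawn here, read from left to right, is a 1,3-dipolar cycloaddition of a nitrile oxide to an alkyne.

What has to be made? Two new bonds, C9-C5 and O3-C2. What has to be broken? Nothing goes outright: no bond is lost and no atom leaves. Two multiple bonds give up order instead, and you can read that off the drawing. C9-N4 is a triple bond in the nitrile oxide and a double bond in the product. C5-C2 is a triple bond in the alkyne and a double bond in the product.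

Now, who are the partners? The nitrile oxide, `[O-:3][N+:4]#[C:9]c1cccc(F)c1`, has the chain C9, N4, O3 attached to a benzene ring through C9. N4 bears the formal positive charge and O3 the formal negative charge. That benzene ring carries a fluorine atom meta to C9. The other partner, `COC(=O)[C:2]#[C:5]C(F)(F)F`, is an alkyne with two different ends. C2 bears a methyl ester group, C5 bears a trifluoromethyl group, and neither carbon has a hydrogen.

The ends differ, so two pairings can be written. Which one does the drawing take? O3 joins C2, the carbon with the ester group, and C9 joins C5, the carbon with the trifluoromethyl group.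

What is new in the product, `COC(=O)[c:2]1[o:3][n:4][c:9](-c2cccc(F)c2)[c:5]1C(F)(F)F`? An isoxazole ring, closed through C2, O3, N4, C9 and C5, with the ester group on C2, the trifluoromethyl group on C5 and the fluorophenyl ring on C9.

Gas phase, electronic energies, barriers from the separated molecules; the geometries come from B3LYP-D3(BJ)/def2-SVP. +3.7 kcal/mol: by so much this step's barrier moves from B3LYP-D3(BJ)/def2-SVP, 5.5 kcal/mol, to B3LYP-D3(BJ)/def2-TZVP, 9.2 kcal/mol. Of its class 117 steps are computed alike: for them that move has a median of +2.8 kcal/mol, and eight of ten lie between +2.1 kcal/mol and +3.7 kcal/mol: this step lies at the upper edge of that span. A next step of this class computed alike: its barrier at B3LYP-D3(BJ)/def2-SVP plus the class's median, give or take 0.9 kcal/mol, is what to expect at B3LYP-D3(BJ)/def2-TZVP: it held in eight of ten or more of these steps. For this step the sum is 8.3 kcal/mol and the barrier at B3LYP-D3(BJ)/def2-TZVP 9.2 kcal/mol: 0.9 kcal/mol apart, within the allowance; taken as it is, the barrier at B3LYP-D3(BJ)/def2-SVP misses that at B3LYP-D3(BJ)/def2-TZVP by 3.7 kcal/mol; this step is one of the 117 steps counted.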